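`COc1ccc([C@H:1]([CH:2]=[CH2:8])[S:4][C:3]#[N:9])cc1>>COc1ccc(/[CH:1]=[CH:2]\[CH2:8][N:9]=[C:3]=[S:4])cc1`

`C[C@@H:1]([CH:2]=[CH2:8])[S:4][C:3]#[N:9]>>C/[CH:1]=[CH:2]\[CH2:8][N:9]=[C:3]=[S:4]`

The two reactions drawn here belong to one class: read from left to right, each is a [3,3]-sigmatropic rearrangement of an allylic cyanate or thiocyanate to an isocyanate or isothiocyanate.

In the 4-methoxyphenyl member and the methyl member alike, the same six atoms react. In each reactant, C1 carries a hydrogen and is joined to C2, which is double-bonded to the terminal methylene carbon C8. C1 also holds S4, which is joined to C3, and C3 is triple-bonded to N9. In both reactions, N9-C8 forms and S4-C1 breaks in the same step. C2-C8 drops to a single bond, C1-C2 rises to a double bond, C3-S4 rises to a double bond, and N9-C3 drops to a double bond. At the transition state, C1, C2, C8, N9, C3 and S4 form a ring of six atoms. One group differs. The 4-methoxyphenyl member has a benzene ring on C1, with a methoxy group at the ring position opposite C1; the methyl member has a methyl group on C1. Either group sits directly on C1, the atom at which S4-C1 breaks. Each product is an isothiocyanate: N9 is bonded to the methylene carbon C8 and to C3, C3 is bonded to S4, and C1 keeps its group as one carbon of the alkene.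

The kind of energy and the medium stay the same throughout: electronic energy, in the gas phase; either member's barrier starts from the reactant at its lowest located minimum; one set of geometries, from B3LYP-D3(BJ)/def2-SVP, serves both levels; a gap is called only where it is larger than 1.0 kcal/mol.

The barriers at B3LYP-D3(BJ)/def2-SVP are 15.2 kcal/mol for the 4-methoxyphenyl member and 17.7 kcal/mol for the methyl member: the two lie 2.5 kcal/mol apart, and the 4-methoxyphenyl member has the lower barrier.

The 4-methoxyphenyl member comes to a barrier of 15.6 kcal/mol at B3LYP-D3(BJ)/def2-TZVP, the methyl member to one of 18.3 kcal/mol: the 4-methoxyphenyl member has the lower barrier, by 2.7 kcal/mol.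

The barriers move by +0.4 kcal/mol for the 4-methoxyphenyl member and by +0.6 kcal/mol for the methyl member between B3LYP-D3(BJ)/def2-SVP and B3LYP-D3(BJ)/def2-TZVP; the methyl member's barrier less the 4-methoxyphenyl member's makes a gap of +2.5 kcal/mol before the change and of +2.7 kcal/mol after, a move of 0.2 kcal/mol.

Over 206 counted pairs, made of 148 reactions of this class, barriers move by 2.0 kcal/mol in the median, gaps by 0.4 kcal/mol, each taken without its sign; in eight of ten pairs the gap moves by 0.7 kcal/mol at most; the order that is called at B3LYP-D3(BJ)/def2-SVP, in 141 pairs, stands at B3LYP-D3(BJ)/def2-TZVP in 134, is turned round in none and is too close to call in 7; this pair is among those counted.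

For a further pair of this class, the gap at B3LYP-D3(BJ)/def2-SVP stands for the gap at B3LYP-D3(BJ)/def2-TZVP, give or take 0.7 kcal/mol in eight cases of ten; a barrier by itself moves by 2.0 kcal/mol in the median, at least twice as far as a gap (0.4 kcal/mol); what is counted is what the change of level does to a pair's gap, not the error of either level.

For this pair the gap's move is 0.2 kcal/mol: within the 0.7 kcal/mol that covers eight cases of ten; the pair's order holds: the 4-methoxyphenyl member has the lower barrier at B3LYP-D3(BJ)/def2-SVP and at B3LYP-D3(BJ)/def2-TZVP.

How often such an estimate holds was counted on some computed cases of the class; for further cases it may hold less often.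

With the geometries unchanged, a better level, ωB97M-V/def2-TZVP, gives barriers of 26.0 kcal/mol for the 4-methoxyphenyl member and 26.5 kcal/mol for the methyl member. By those values the two barriers are too close to rank.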